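Look at the two drawings before anything else. The methyl member starts from `C[c:6]1[cH:5]o[c:3](N)[cH:1]1`, the hydrogen member from `N[c:3]1[cH:1][cH:6][cH:5]o1`. Each is a five-membered ring with one oxygen, and each carries an amino group on C3. The oxygen stands between C3 and C5. What happens? The labelled reaction of the methyl member is `C[c:6]1[cH:5]o[c:3](N)[cH:1]1>>C[C:6]1=[CH:1][C:3]2(N)O[CH:5]21`. The bond C3-C5 forms across the ring, and the oxygen ends up bridging the two atoms it was already attached to.

Where is the one change? It sits on C6, which bears a methyl group in one member and a hydrogen in the other. C6 takes no part in the new bond, but it is the direct neighbour of C5, and in the product as drawn it is one end of the double bond to C1.

What would you say from the structures alone? A forecaster who saw no numbers reasoned that the ring's delocalised stabilisation and the building of two small rings would make up the bulk of the barrier. It reasoned that a group away from C3 and C5 could shift the barrier only slightly. The forecaster pictured the double bond at C6 already localising at the transition state, with some radical-like character growing on C5 and C3. It thought that a methyl group would stabilise such a localised double bond and the neighbouring centre, and that it would do so to a smaller extent in the delocalised reactant. The forecaster therefore expected the methyl member to have the slightly lower barrier.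

A word on conventions: barriers are counted from the minimum at the reactant end of the path; unless something else is named they are given in electronic energy, in the gas phase, at ωB97M-V/def2-TZVP//B3LYP-D3(BJ)/def2-SVP. On the direction, the blind forecast that the methyl member would have the lower barrier holds: the barrier in electronic energy above the minimum at the reactant end of the path at ωB97M-V/def2-TZVP//B3LYP-D3(BJ)/def2-SVP in the gas phase for the hydrogen member, 88.7 kcal/mol, is higher than that for the methyl member, 85.8 kcal/mol. As for the size of the difference, the blind forecast of 1.2 kcal/mol for the gap by which the methyl member would lie below the other, both barriers taken in electronic energy above the minimum at the reactant end of the path at ωB97M-V/def2-TZVP//B3LYP-D3(BJ)/def2-SVP in the gas phase, came out 1.7 kcal/mol too small, which counts as a hit. From one member to the other, the barrier in electronic energy above the minimum at the reactant end of the path at ωB97M-V/def2-TZVP//B3LYP-D3(BJ)/def2-SVP in the gas phase of the methyl member lies 2.9 kcal/mol below that of the hydrogen member.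

Now turn to the two transition states, and keep in mind that by bond order is meant the Wiberg bond order in the IAO basis, by charge the IAO charge, at B3LYP-D3(BJ)/def2-SVP. You start with the new bond, and the calculation finds that the two members are about the same in the C3-C5 distance and the charge on C3, all at the transition state. What about C5, the atom next to the varied position? There the charge on C5 at the transition state of the methyl member, -0.21 e, is more negative than that at the transition state of the hydrogen member, -0.18 e. How far along the path does each saddle point lie? The transition state of the methyl member is central, while the transition state of the hydrogen member is early.

Where does the step end? For the two products, the reaction energy in electronic energy between the minima at the two ends of the path at ωB97M-V/def2-TZVP//B3LYP-D3(BJ)/def2-SVP in the gas phase for the methyl member, 64.0 kcal/mol, is lower than that for the hydrogen member, 66.6 kcal/mol.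

One more look, this time with the energies of the geometry's own method. The methyl member has a barrier of 88.5 kcal/mol in electronic energy above the minimum at the reactant end of the path at B3LYP-D3(BJ)/def2-SVP in the gas phase for the methyl member. The hydrogen member comes to a barrier of 91.3 kcal/mol in electronic energy above the minimum at the reactant end of the path at B3LYP-D3(BJ)/def2-SVP in the gas phase for the hydrogen member.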